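`Cl[C:7]1=[CH:5][CH:3]=[CH:2]C1.COC(=O)[C:9](Br)=[CH2:4]`

Two bonds have to be made, C7-C9 and C2-C4, and none has to be broken outright. C7 and C2 are the two ends of the four-carbon chain C7, C5, C3, C2 in `Cl[C:7]1=[CH:5][CH:3]=[CH:2]C1`; C9 and C4 are the two alkene carbons of `COC(=O)[C:9](Br)=[CH2:4]`.

What happens to the bonds in between? C7-C5 drops to a single bond, C3-C2 drops to a single bond, and C9-C4 drops to a single bond, while C5-C3 rises to a double bond. The result is the bicyclic `COC(=O)[C@@:9]1(Br)[C@:7]2(Cl)C[C@@H:2]([CH:3]=[CH:5]2)[CH2:4]1`. C7 carries the chlorine. C9 carries the bromine and the ester group.

What does the saddle point look like? The reacting atoms form a ring of six atoms there, the approach is endo, and the diene is s-cis. The saddle point and the minima on both sides were optimised at B3LYP-D3(BJ)/def2-SVP in the gas phase; every other level is a single point on those geometries.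

How high is the barrier, and how does the number depend on the level at which it is evaluated? A convention comes before any energy: what follows is electronic energy at B3LYP-D3(BJ)/def2-SVP in the gas phase wherever nothing else is named, with each barrier counted from the separated molecules. For the geometry's own level the calculation finds a 4.8 kcal/mol barrier in electronic energy above the separated molecules at B3LYP-D3(BJ)/def2-SVP in the gas phase.

What do the other levels give? The next level yields a 17.8 kcal/mol barrier in electronic energy above the separated molecules at B3LYP/6-31G(d)//B3LYP-D3(BJ)/def2-SVP in the gas phase. With the dispersion-corrected form of it comes a 5.3 kcal/mol barrier in electronic energy above the separated molecules at B3LYP-D3(BJ)/6-31G(d)//B3LYP-D3(BJ)/def2-SVP in the gas phase. The remaining level has a 10.1 kcal/mol barrier in electronic energy above the separated molecules at ωB97X-D/def2-SVP//B3LYP-D3(BJ)/def2-SVP in the gas phase.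

What of the reaction energy? The geometry's own level returns a reaction energy in electronic energy between the separate, relaxed molecules of the two sides at B3LYP-D3(BJ)/def2-SVP in the gas phase that comes to -28.7 kcal/mol. Then comes a reaction energy in electronic energy between the separate, relaxed molecules of the two sides at B3LYP/6-31G(d)//B3LYP-D3(BJ)/def2-SVP in the gas phase that comes to -16.4 kcal/mol. Next stands a reaction energy in electronic energy between the separate, relaxed molecules of the two sides at B3LYP-D3(BJ)/6-31G(d)//B3LYP-D3(BJ)/def2-SVP in the gas phase that comes to -28.7 kcal/mol. The list closes with a reaction energy in electronic energy between the separate, relaxed molecules of the two sides at ωB97X-D/def2-SVP//B3LYP-D3(BJ)/def2-SVP in the gas phase that comes to -33.4 kcal/mol.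

How large is each shift of the barrier against the geometry's own level? In electronic energy in the gas phase, the change from B3LYP-D3(BJ)/def2-SVP to B3LYP/6-31G(d)//B3LYP-D3(BJ)/def2-SVP raises the barrier, counted from the separated molecules, by 13.0 kcal/mol. In electronic energy in the gas phase, the change from B3LYP-D3(BJ)/def2-SVP to B3LYP-D3(BJ)/6-31G(d)//B3LYP-D3(BJ)/def2-SVP moves the barrier, counted from the separated molecules, by 0.5 kcal/mol, which counts as about the same. In electronic energy in the gas phase, the change from B3LYP-D3(BJ)/def2-SVP to ωB97X-D/def2-SVP//B3LYP-D3(BJ)/def2-SVP raises the barrier, counted from the separated molecules, by 5.3 kcal/mol.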